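Which bonds have to be made, and which have to give way, in `CC(=O)[N-:8]/[N+:4](C)=[N:2]/C.CC(=O)O[CH:1]=[CH2:6]>>CC(=O)O[C@H:1]1[N:8](C(C)=O)[N:4](C)[N:2](C)[CH2:6]1`? Reading the labels, N2-C6 forms and N8-C1 forms, and in the product C1, N8, N4, N2 and C6 stand in a ring of five atoms. C6-C1 drops to a single bond, and N2-N4 drops to a single bond. As drawn, from left to right, this step is a 1,3-dipolar cycloaddition of an azimine to an alkene.

The saddle point between the two sides is exo, and its reacting atoms form a ring of five atoms. Its structure, and those of the minima on both sides, were optimised at B3LYP-D3(BJ)/def2-SVP in the gas phase; every other level is a single point on those geometries. A sceptic has several things to ask before trusting any barrier for this step. What is the number at the geometry's own level? What do the other levels give for this saddle point? How far does each of them lie from the first?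

One convention needs fixing: unless something else is named, an energy here is an electronic energy at B3LYP-D3(BJ)/def2-SVP in the gas phase, and a barrier is counted from the separated molecules. For this saddle point the starting figure is a 6.1 kcal/mol barrier in electronic energy above the separated molecules at B3LYP-D3(BJ)/def2-SVP in the gas phase. The first of the other levels brings a 15.4 kcal/mol barrier in electronic energy above the separated molecules at B3LYP/def2-SVP//B3LYP-D3(BJ)/def2-SVP in the gas phase. What does the next level give? The calculation arrives at a 10.8 kcal/mol barrier in electronic energy above the separated molecules at M06-2X/6-311+G(d,p)//B3LYP-D3(BJ)/def2-SVP in the gas phase. Keep that name and change the basis set, and the answer is a 13.6 kcal/mol barrier in electronic energy above the separated molecules at M06-2X/def2-TZVP//B3LYP-D3(BJ)/def2-SVP in the gas phase. One level remains to be asked, and it stands at an 11.9 kcal/mol barrier in electronic energy above the separated molecules at ωB97X-D/6-311+G(d,p)//B3LYP-D3(BJ)/def2-SVP in the gas phase.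

And the energy between the two sides of the reaction, what is it at each level? The list opens with a reaction energy in electronic energy between the separate, relaxed molecules of the two sides at B3LYP-D3(BJ)/def2-SVP in the gas phase that comes to -51.5 kcal/mol. Next comes a reaction energy in electronic energy between the separate, relaxed molecules of the two sides at B3LYP/def2-SVP//B3LYP-D3(BJ)/def2-SVP in the gas phase that comes to -42.6 kcal/mol. Then comes a reaction energy in electronic energy between the separate, relaxed molecules of the two sides at M06-2X/6-311+G(d,p)//B3LYP-D3(BJ)/def2-SVP in the gas phase that comes to -55.3 kcal/mol. Changing the basis set brings a reaction energy in electronic energy between the separate, relaxed molecules of the two sides at M06-2X/def2-TZVP//B3LYP-D3(BJ)/def2-SVP in the gas phase that comes to -51.9 kcal/mol. The remaining level gives a reaction energy in electronic energy between the separate, relaxed molecules of the two sides at ωB97X-D/6-311+G(d,p)//B3LYP-D3(BJ)/def2-SVP in the gas phase that comes to -54.5 kcal/mol.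

How far, then, does each barrier lie from the geometry's own figure? Take the levels in the order used above. At B3LYP-D3(BJ)/def2-SVP, in electronic energy, the D3(BJ) dispersion term lowers the barrier, counted from the separated molecules, by 9.3 kcal/mol. For the next level, going from B3LYP-D3(BJ)/def2-SVP to M06-2X/6-311+G(d,p)//B3LYP-D3(BJ)/def2-SVP, in electronic energy in the gas phase, raises the barrier, counted from the separated molecules, by 4.7 kcal/mol. With the basis set changed, going from B3LYP-D3(BJ)/def2-SVP to M06-2X/def2-TZVP//B3LYP-D3(BJ)/def2-SVP, in electronic energy in the gas phase, raises the barrier, counted from the separated molecules, by 7.5 kcal/mol. And for the remaining level, going from B3LYP-D3(BJ)/def2-SVP to ωB97X-D/6-311+G(d,p)//B3LYP-D3(BJ)/def2-SVP, in electronic energy in the gas phase, raises the barrier, counted from the separated molecules, by 5.8 kcal/mol.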